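Bonds to make and break, reading `CC(=O)OC[C:8]1=[CH:6][CH2:4][C:9]1=O>>CC(=O)OC[C:8]([CH:6]=[CH2:4])=[C:9]=O` from left to right: C9-C4 breaks, C9-C8 rises to a double bond, C6-C4 rises to a double bond, and C8-C6 drops to a single bond. So one bond breaks, no bond forms between atoms that were unconnected, and the remaining three changes are changes of bond order between neighbours that stay joined.

Left side, atom by atom. The reactant `CC(=O)OC[C:8]1=[CH:6][CH2:4][C:9]1=O` is a cyclobutenone, with four carbons in its ring. C9 is the carbonyl carbon and holds its oxygen by a double bond. C8 is the ring carbon next to C9 on one side, and it carries the acetoxymethyl group. C6 is joined to C8 by the ring double bond and carries one hydrogen. C4 is the ring methylene, and it closes the ring back to C9.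

Right side. The product `[CH2:4]=[CH:6][C:8](=[C:9]=O)COC(C)=O` has no ring left. C9 is now the central carbon of a ketene, with double bonds to its oxygen and to C8. C8 still carries the acetoxymethyl group and now also holds a vinyl group through C6. C4 has become the methylene end of that vinyl group.

Bookkeeping, to check the drawing. C4 has two hydrogens on both sides and C6 has one on both sides, so no hydrogen moves. Neither structure has a formal charge, and the two are isomers. The electron pair of C9-C4 and the second pair of C8-C6 are the two pairs that reappear as the new second bonds of C9-C8 and C6-C4. The ester group lies outside all of this: none of its atoms is labelled, and its bonds are drawn the same on both sides.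

So this is a single step, a ring opening from one minimum to the next. How high is the saddle point between them?

Energies are electronic, at B3LYP-D3(BJ)/def2-SVP; the barrier is counted from the minimum at the reactant end of the path; each number in a solvent rests on single points at the gas-phase geometries and is set against the gas phase; 0.5 kcal/mol or less counts as about the same. For this ring opening the calculation finds a barrier of 26.1 kcal/mol in the gas phase. With the conductor-like model, acetonitrile raises the barrier by 0.8 kcal/mol; toluene raises it by 0.4 kcal/mol: the second counts as about the same as in the gas phase. With SMD, acetonitrile raises the barrier by 1.4 kcal/mol; toluene raises it by 1.1 kcal/mol. For toluene SMD leaves the barrier 0.7 kcal/mol above the conductor-like model's, the larger of the two gaps between the models. The charges are IAO charges. The labelled atoms are the four ring carbons of the cyclobutenone as drawn, C4, C6, C8 and C9: C9-C4 breaks, C9-C8 rises to a double bond, C6-C4 rises to a double bond, and C8-C6 drops to a single bond. Signs aside, the labelled atoms bear about as much charge at the transition state as at the reactant end of the path. In every 100 steps computed alike whose labelled atoms bear about as much charge, signs aside, at the transition state, acetonitrile in the conductor-like model lowers the barrier in 51, raises it in 16 and leaves it about the same in 33: this step belongs to the 16 with the higher barrier; in SMD acetonitrile raises this step's barrier.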